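Question: what barrier and what transition-state bond lengths belong to the step `c1cc(c(cc1)[C@@H](c1nc(sc1)Nc1c2c(cnn1)cccc2)[NH2+:6][C@@:2]([O-:10])(OC(C)(C)C)Oc1ccccc1)Cl.c1[nH:5][c:9](ccc1)=[O:8]>>c1ccc([C@@H](c2csc(n2)Nc2c3c(cnn2)cccc3)[NH:6][C@@:2](Oc2ccccc2)([OH:10])OC(C)(C)C)c(Cl)c1.[OH:8][c:9]1[n:5]cccc1`, and how close does a forecast from the structures alone come to them?

The forecaster saw the structures, the bonds that change, the level and the medium, and it saw no number of the calculation. In kind, the step is a proton relay by way of 2-pyridone that turns a zwitterionic tetrahedral adduct into the neutral form. In the substrate C2 bears the tert-butoxy oxygen, the phenoxy oxygen, N6 and O10; N6 carries H6 and a positive charge, and O10 carries a negative charge. In the pyridone N5 carries H5, and C9 bears O8. On the product side the former H5 sits on O10 and the former H6 sits on O8. Two bonds form, O10-H5 and H6-O8, and two break, N6-H6 and N5-H5.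

The forecaster reasoned that a charge-separated adduct should be very unfavourable in the gas phase. It concluded that neutralising the charges should be strongly downhill and that this should shape the barrier. The forecaster reasoned that zero-point loss in the transferring modes should offset much of the electronic barrier. The forecaster expected the two transfers to be asynchronous. It thought the alkoxide at O10 the more aggressive partner, so H5 should be largely delivered to O10 in the transition structure. It reasoned that the carbonyl oxygen O8 should become strongly basic only once the pyridone had lost H5. It expected the N6-H6 bond therefore to be stretched only moderately.

A neural network potential named OrbMol v2 supplied the coordinates and energies. The zero is the minimum at the start of the path, with gas-phase free energy (low modes treated after Grimme, 298 K, 1 atm); at the reactant end the molecules form one complex. The step has a -1.5 kcal/mol reaction energy between the minima at either end, where the products remain together as one complex. At this level and from this zero, the step is less downhill than the forecaster expected. For the height of the step, the computation yields a barrier that comes to 3.4 kcal/mol; the blind forecast of 2.5 kcal/mol for the barrier was 0.9 kcal/mol too low. One conformer and arrangement of the partners was followed, and a lower one may exist.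

Now the geometry. For the two bonds that break, the calculation gives N6-H6 measuring 1.05 Å at the path's start and N5-H5 at 1.05 Å in the path's first minimum. Of the two bonds that form, the optimised products have O10-H5 of length 0.99 Å at the path's end and H6-O8 at 0.99 Å at the end of the path. The bond orders are Wiberg's, taken from GFN2-xTB. Around H5 the saddle point shows an O10-H5 bond order of 0.51 in the transition structure and an N5-H5 bond order of 0.36. Around H6 it shows an N6-H6 bond order of 0.65 and an H6-O8 bond order of 0.23. Beside these four bonds, the saddle point has a C2-O10 bond order of 1.11 and an O8-C9 bond order of 1.39.

The lengths at the transition state include N5-H5 at 1.35 Å at the saddle and H6-O8 at 1.44 Å at the saddle point. Turning to O10, the saddle point has O10-H5 at 1.15 Å at the saddle; the guess of 1.15 Å for O10-H5 turned out right to the printed digit. At N6 the saddle point has an N6-H6 length of 1.13 Å at the saddle; the guess of 1.22 Å for N6-H6 was 0.09 Å too long. The potential was built to copy ωB97M-V with def2-TZVPD. To match DFT on similar steps, the energy of the saddle point was lowered by three tenths of a kcal/mol.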